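Drawn with its reacting atoms labelled, the step is `Clc1ccc([N:6]=[N+:3]=[N-:4])cc1.FC(F)(F)C[C:7]#[CH:9]>>FC(F)(F)C[c:7]1[n:6](-c2ccc(Cl)cc2)[n:3][n:4][cH:9]1`. The azide carries a para-chlorophenyl ring on N6, and N3 stands between N6 and the terminal nitrogen N4. The alkyne has a hydrogen on C9, while C7 bears a methylene joined to a trifluoromethyl group. The new bonds are N6-C7 and N4-C9, which put the aryl ring and the methylene on adjacent ring atoms. The product holds a five-membered ring of three nitrogens and two carbons.

The step drawn here, read from left to right, is a 1,3-dipolar cycloaddition of an azide to an alkyne.

From these structures the forecaster reasoned that neither partner was strongly activated. The forecaster judged the alkyne only mildly electron-poor by induction. It thought the para-chlorophenyl group would leave the dipole roughly as in a plain aryl azide. The frontier-orbital gap should then stay large and keep the barrier up. The forecaster expected the aryl ring on N6 beside the side chain on C7 to add a little to that barrier. It reasoned that trading pi bonding for sigma bonds and a new ring would make the reaction strongly exothermic. The same contact of aryl ring and side chain was expected to trim that energy a little.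

Throughout, energies are given in electronic energy at ωB97M-V/def2-TZVP//B3LYP-D3(BJ)/def2-SVP in the gas phase and a barrier is counted from the separated molecules, unless something else is named. The calculation finds a barrier of 19.4 kcal/mol at ωB97M-V/def2-TZVP//B3LYP-D3(BJ)/def2-SVP in the gas phase, in electronic energy, above the separated molecules. The blind forecast of 26.0 kcal/mol for the barrier in electronic energy above the separated molecules at ωB97M-V/def2-TZVP//B3LYP-D3(BJ)/def2-SVP in the gas phase was 6.6 kcal/mol too high.

That is one number for the saddle point among several, and the kind of energy is the first thing to vary. Zero-point energy is the next term, with a barrier of 19.9 kcal/mol at ωB97M-V/def2-TZVP//B3LYP-D3(BJ)/def2-SVP in the gas phase, in electronic energy with zero-point energy, above the separated molecules. Enthalpy comes after it, with a barrier of 19.7 kcal/mol at ωB97M-V/def2-TZVP//B3LYP-D3(BJ)/def2-SVP in the gas phase, in enthalpy, above the separated molecules. Free energy is the following kind, with a barrier of 32.0 kcal/mol at ωB97M-V/def2-TZVP//B3LYP-D3(BJ)/def2-SVP in the gas phase, in free energy (harmonic, 1 atm), above the separated molecules. The treatment of low modes then gives a barrier of 33.6 kcal/mol at ωB97M-V/def2-TZVP//B3LYP-D3(BJ)/def2-SVP in the gas phase, in free energy (low modes after Grimme, 1 atm), above the separated molecules.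

The standard state of a free energy for dissolved molecules is a reference concentration of unit molarity, and for a gas it is a reference pressure. On the molar reference, the harmonic treatment stands at a barrier of 30.1 kcal/mol at ωB97M-V/def2-TZVP//B3LYP-D3(BJ)/def2-SVP in the gas phase, in free energy (harmonic, 1 M), above the separated molecules. The low-mode treatment on that reference stands at a barrier of 31.7 kcal/mol at ωB97M-V/def2-TZVP//B3LYP-D3(BJ)/def2-SVP in the gas phase, in free energy (low modes after Grimme, 1 M), above the separated molecules.

The second thing to vary is the starting point of the count. The two partners also form a complex, the minimum at the reactant end of the path. Counted from that complex, the calculation has a barrier of 24.7 kcal/mol at ωB97M-V/def2-TZVP//B3LYP-D3(BJ)/def2-SVP in the gas phase, in electronic energy, above the complex of the two partners. The same zero gives a barrier of 27.2 kcal/mol at ωB97M-V/def2-TZVP//B3LYP-D3(BJ)/def2-SVP in the gas phase, in free energy (harmonic, 1 atm), above the complex of the two partners. The distance between the two zeros is the remaining question here. Counted from the complex of the two partners the barrier in electronic energy at B3LYP-D3(BJ)/def2-SVP in the gas phase is 6.7 kcal/mol higher than counted from the separated molecules. The depth of the complex is no sharp number here: in a double-zeta basis close partners borrow each other's basis functions, and that lowers both the complex and the transition state by a few kcal/mol against the separated molecules.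

The path closes at the product. It ends with a reaction energy of -65.1 kcal/mol at ωB97M-V/def2-TZVP//B3LYP-D3(BJ)/def2-SVP in the gas phase, in electronic energy, between the minima at the two ends of the path. It also has a reaction energy of -63.6 kcal/mol at B3LYP-D3(BJ)/def2-SVP in the gas phase, in electronic energy, between the minima at the two ends of the path. The two sides show a reaction energy of -71.6 kcal/mol at ωB97M-V/def2-TZVP//B3LYP-D3(BJ)/def2-SVP in the gas phase, in electronic energy, between the separate, relaxed molecules of the two sides. The blind forecast of -60.0 kcal/mol for the reaction energy in electronic energy between the separate, relaxed molecules of the two sides at ωB97M-V/def2-TZVP//B3LYP-D3(BJ)/def2-SVP in the gas phase was 11.6 kcal/mol too high.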